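`C/[N+:2]([CH2-:1])=[CH:5]\C#N.COC[CH:8]=[CH2:4]`

The bonds C5-C4 and C1-C8 have to be made in `C/[N+:2]([CH2-:1])=[CH:5]\C#N.COC[CH:8]=[CH2:4]>>COC[C@@H:8]1[CH2:1][N:2](C)[C@@H:5](C#N)[CH2:4]1`. No bond breaks outright. C4-C8 drops to a single bond.

As drawn, from left to right, this step is a 1,3-dipolar cycloaddition of an azomethine ylide to an alkene.

What is the first partner? It is the azomethine ylide `C/[N+:2]([CH2-:1])=[CH:5]\C#N`, and its reacting chain runs from C1 through N2 to C5. As drawn, C1 is a methylene end with a formal negative charge, N2 carries the formal positive charge, and N2 is double-bonded to C5.

What do the atoms of that chain bear? C1 has only its two hydrogens. N2 bears a methyl group. C5 bears one hydrogen and a cyano group, whose carbon is bonded straight to C5.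

What is the second partner? It is the alkene `COC[CH:8]=[CH2:4]`, which is neutral as drawn. C4 is its terminal methylene end, with two hydrogens and no other group. C8 bears one hydrogen and a methoxymethyl group: the methylene of that group is bonded to C8, and its oxygen carries a methyl group.

Which end meets which? C5 joins C4, and C1 joins C8. The carbon with the cyano group therefore meets the bare methylene end of the alkene, and the bare methylene end of the ylide meets the carbon with the methoxymethyl group.

What stands at the end of the step? The product is `COC[C@@H:8]1[CH2:1][N:2](C)[C@@H:5](C#N)[CH2:4]1`. It is a neutral pyrrolidine, a saturated ring of five atoms, one nitrogen and four carbons. Going round that ring from the nitrogen, the atoms are N2, C1, C8, C4 and C5. N2 keeps its methyl group and now has three single bonds. C5 keeps the cyano group, and C8 keeps the methoxymethyl group. C4 lies between these two substituted carbons on one side of the ring, and C1 and N2 lie between them on the other. Both C5 and C8 are drawn as stereocentres, while C1 and C4 are ring methylenes.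

Which path is in question? The transition state of this step has the exo shape. Where along that path does its saddle point lie, and where does this step stand among its like?

At B3LYP-D3(BJ)/def2-SVP in the gas phase: electronic energies, counted from the complex of the two partners; a bond's progress is the share made of its change in Wiberg bond order between the path's two ends. This step's barrier is 5.5 kcal/mol and its reaction energy -46.5 kcal/mol. The saddle point has C5-C4 at 2.47 Å (bond order 0.25) and C1-C8 at 2.36 Å (bond order 0.28).

27%: so far, on the mean, the two forming bonds have come at the saddle point; over 258 steps of the class, computed alike, the median is 27%, and the middle eight tenths run from 20% to 30%: this step lies inside that span. These steps split at their median reaction energy, -43.0 kcal/mol: the more downhill half has its saddle points at a median of 26%, the other half at 27%: within a point of each other: in this class the two halves do not part; this step is of the more downhill half. Taken class by class, 87 classes computed alike: the classes' saddle points lie at a median of 27% in the third with the most downhill median reaction energies (-107.9 kcal/mol to -31.5 kcal/mol), 39% in the middle third, 51% in the third at the uphill end (-9.5 kcal/mol to +39.7 kcal/mol); this step's class, at -43.0 kcal/mol, belongs to the first third; for related steps textbooks know this direction, the more downhill the earlier the saddle point, as the Hammond postulate. In this step's class the bonds have come within 7 points of the class's median in eight of ten or more of the steps: so much to allow for on a next step of the class. For steps of this kind the more reliable ωB97M-V/def2-TZVP puts the reaction energy about 9 kcal/mol lower than B3LYP-D3(BJ)/def2-SVP does, which would make it about -56 kcal/mol for this step. At ωB97M-V/def2-TZVP the median reaction energy for this step's class would be about -52 kcal/mol in place of -43.0 kcal/mol.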